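As drawn in `C=[CH:7]C.[H]/N=[CH:6]/[NH2:5]>>[H]/N=[CH:6]/[C:7](=C)C.[NH3:5]`, a methyl group, a methylene end and the hydrogen H7 sit on C7, and a hydrogen, an imino group and the amino nitrogen N5 sit on C6. A class means here the same pattern of bonds that form, break or change their order, between the same elements; its members are steps of two public data sets, computed anew. One reactant, `C=[CH:7]C`, is propene, with C7 as its central carbon. The other, `[H]/N=[CH:6]/[NH2:5]`, is formamidine: its single carbon, C6, has a double bond to an imino nitrogen that carries one hydrogen, and a single bond to N5, which carries two hydrogens. Neither molecule holds a ring, and all four species are neutral as drawn. C7 and C6 are both doubly bonded carbons, each bearing one hydrogen; the hydrogen on C7 is H7, and the hydrogen on C6 stays where it is. Two bonds break: C7-H7 in propene and N5-C6 in formamidine. Two bonds form: C7-C6 between the two carbons, and H7-N5 between the hydrogen from propene and the amino nitrogen. The double bond from C6 to the imino nitrogen is drawn on both sides of the reaction, as is the double bond from C7 to the methylene end. The reacting atoms are C7, H7, N5 and C6, and at the saddle point they form a ring of four atoms. The new C7-C6 bond gives `[H]/N=[CH:6]/[C:7](=C)C`, in which C7 bears the methylene end, the methyl group and C6, and C6 bears its hydrogen, the imino group and C7. The two double bonds now stand on neighbouring carbons. N5 now bears the former H7 and its own two hydrogens as `N`, ammonia. On geometries from B3LYP-D3(BJ)/def2-SVP throughout: electronic energies in the gas phase, with barriers from the separated molecules. The barrier of this step: 78.9 kcal/mol at B3LYP/def2-SVP; 73.6 kcal/mol at B3LYP-D3(BJ)/def2-SVP; the move, -5.3 kcal/mol. Among the 130 steps of its class computed alike the median move is -6.1 kcal/mol; between -7.7 kcal/mol and -4.8 kcal/mol lie eight of ten: this step lies inside that span. What to allow for on a next step of this class computed alike: 1.6 kcal/mol around the barrier at B3LYP/def2-SVP with the class's median added, as in eight of ten or more of these steps. This step's own sum, 72.8 kcal/mol, misses its barrier at B3LYP-D3(BJ)/def2-SVP by 0.8 kcal/mol: within the allowance; taken as it is, the barrier at B3LYP/def2-SVP misses that at B3LYP-D3(BJ)/def2-SVP by 5.3 kcal/mol; this step is one of the 130 steps counted.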